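Reading this as a synthetic chemist, I start with what hangs on the reacting atoms: a methoxycarbonyl group on one end of a chain of three nitrogens, a methyl group on each of the other two nitrogens, and a methylseleno group on one carbon of a vinyl unit. The reaction as drawn is `COC(=O)[N-:1]/[N+:3](C)=[N:8]/C.C[Se][CH:7]=[CH2:5]>>COC(=O)[N:1]1[N:3](C)[N:8](C)[C@@H:7]([Se]C)[CH2:5]1`. The step drawn here, read from left to right, is a 1,3-dipolar cycloaddition of an azimine to an alkene.

The azimine is `COC(=O)[N-:1]/[N+:3](C)=[N:8]/C`. Its three nitrogens run N1, N3, N8. N1 is the terminal nitrogen that carries the formal negative charge, and the methoxycarbonyl group is attached to it through the carbonyl carbon. N3, the central nitrogen, carries the formal positive charge and a methyl group. N8 is the other terminal nitrogen, joined to N3 by the double bond and bearing a methyl group of its own. The alkene is `C[Se][CH:7]=[CH2:5]`, methyl vinyl selenide. C7 is the substituted carbon: it holds one hydrogen and the selenium, which carries a methyl group. C5 is the unsubstituted methylene end, with two hydrogens.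

Two bonds form in this step. N8-C7 joins the methyl-bearing end of the chain to the selenium-bearing carbon, and N1-C5 joins the ester-bearing end to the methylene carbon. N8-N3 drops to a single bond, and C7-C5 drops to a single bond. The product is `COC(=O)[N:1]1[CH2:5][C@H:7]([Se]C)[N:8](C)[N:3]1C`: a neutral five-membered ring of three nitrogens in a row and two carbons, with C7 a stereocentre drawn as one configuration. The transition state of this step has the endo shape.

Counted from the separated molecules: electronic energies, gas phase, geometries from B3LYP-D3(BJ)/def2-SVP throughout. From B3LYP-D3(BJ)/def2-SVP to ωB97M-V/def2-TZVP this step's barrier goes from 5.3 kcal/mol to 12.9 kcal/mol: by +7.6 kcal/mol. That move has a median of +7.6 kcal/mol in its class (154 steps computed alike) and runs from +5.4 kcal/mol to +9.5 kcal/mol in eight of ten: this step lies inside that span. For a next step of this class computed alike: add the class's median to the barrier at B3LYP-D3(BJ)/def2-SVP and allow for 2.2 kcal/mol: so near the sum came to the barrier at ωB97M-V/def2-TZVP in eight of ten or more of these steps. Held against this step: the sum, 12.9 kcal/mol, lies 0.0 kcal/mol from the barrier at ωB97M-V/def2-TZVP, 12.9 kcal/mol: inside the allowance.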